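Let us put the bonds we have to make on the board, in the bromo member: `Br[C:9]#[N+:3][O-:1].COC[C:4]#[N:2]>>COC[c:4]1[o:1][n:3][c:9](Br)[n:2]1`. Two bonds form, C9-N2 and O1-C4, and as drawn nothing breaks. Take the two sides of the arrow in turn. On the left, `Br[C:9]#[N+:3][O-:1]` carries C9, N3 and O1 in a row, with a formal plus on N3 and a formal minus on O1, and `COC[C:4]#[N:2]` carries the triple bond between C4 and N2. On the right stands `COC[c:4]1[o:1][n:3][c:9](Br)[n:2]1`, a five-membered ring in which O1 is bonded to N3 and C4, and C9 sits between N3 and N2. C9-N3 and N2-C4, both drawn triple on the left, now stand inside that ring. At the transition state the reacting atoms form a ring of five atoms, and we can walk around it: O1, N3, C9, N2, C4, and back to O1.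

All that varies in this series sits in one place, the group on C9. The other molecule, `COC[C:4]#[N:2]`, stands unchanged in all four members, with its oxygen-bearing chain on C4. Beside the bromo compound we now write the other three: `N#C[C:9]#[N+:3][O-:1]` for the cyano member, `CC(C)[C:9]#[N+:3][O-:1]` for the isopropyl member and `CC[C:9]#[N+:3][O-:1]` for the ethyl member. The varied group is bonded directly to C9, one of the two carbons that take a new bond, and it stays on C9 in the product. No atom separates it from the reacting ring.

Drawn out, the four fall into three kinds by the atom that touches C9. In the bromo member it is a bromine atom, with no further bond. In the cyano member it is a carbon that carries its own triple bond to nitrogen. In the isopropyl and ethyl members it is a carbon with single bonds only; that carbon bears two methyl groups and a hydrogen in the isopropyl member, and one methyl group and two hydrogens in the ethyl member. The ring size at the transition state and the atoms that take the new bonds are shared by all four, and only the atom on C9 sorts them.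

What does a change at C9 do to the height of the climb? How wide is the gap between members? Which other quantity changes from member to member along with it? We leave these open for now and turn to numbers.

Energies need a convention: what follows is electronic energy at ωB97M-V/def2-TZVP on geometries from B3LYP-D3(BJ)/def2-SVP in the gas phase, with each barrier counted from the separated molecules, wherever nothing else is named. We set the cyano and bromo members side by side. The barrier in electronic energy above the separated molecules at ωB97M-V/def2-TZVP//B3LYP-D3(BJ)/def2-SVP in the gas phase for the cyano member, 13.6 kcal/mol, is higher than that for the bromo member, 10.5 kcal/mol. Next come the two members whose group attaches through a carbon with single bonds only. The barrier in electronic energy above the separated molecules at ωB97M-V/def2-TZVP//B3LYP-D3(BJ)/def2-SVP in the gas phase for the ethyl member, 11.0 kcal/mol, is higher than that for the isopropyl member, 9.9 kcal/mol. Over all four members the calculation spans a range of 3.7 kcal/mol between the lowest and the highest value of the barrier in electronic energy above the separated molecules at ωB97M-V/def2-TZVP//B3LYP-D3(BJ)/def2-SVP in the gas phase in the series.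

Now one quantity at a time, beginning with the two ends of the arrow. What does the reaction energy do from member to member? In rising order of the reaction energy in electronic energy between the separate, relaxed molecules of the two sides at ωB97M-V/def2-TZVP//B3LYP-D3(BJ)/def2-SVP in the gas phase: the bromo member, -64.9 kcal/mol; the isopropyl member, -59.9 kcal/mol, and the ethyl member, -59.6 kcal/mol, about the same; the cyano member, -58.5 kcal/mol.

Then we look inside the saddle point, at the distances between the atoms that are joining. How long is C9-N2 there? In rising order of the length of C9-N2 at the transition state: the cyano member, 1.99 Å; the ethyl member, 2.04 Å, and the isopropyl member, 2.05 Å, and the bromo member, 2.06 Å, about the same. And how long is O1-C4 at that point? In rising order of the length of O1-C4 at the transition state: the isopropyl member, 2.17 Å, and the ethyl member, 2.19 Å, about the same; the bromo member, 2.24 Å; the cyano member, 2.29 Å.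

We turn from distances to bond orders, and by bond order is meant the Wiberg bond order in the IAO basis, at B3LYP-D3(BJ)/def2-SVP. How far have the new bonds come at the saddle point? The two forming bonds have made 22% of their change in bond order on average at the transition state of the cyano member, and the two forming bonds have made 21% of their change in bond order on average at the transition state of the bromo member. For the two remaining members, the two forming bonds have made 23% of their change in bond order on average at the transition state of the isopropyl member, and the two forming bonds have made 23% of their change in bond order on average at the transition state of the ethyl member. As for the place of the saddle point on the path, the transition state is early in all four members. Then, how evenly do the two new bonds change within a member? In rising order of the synchronicity at the transition state: the cyano member, 0.74; the bromo member, 0.84, and the ethyl member, 0.86, and the isopropyl member, 0.88, about the same.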